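Starting from the drawn structures, trace the reaction `COc1cccc([C:6]#[N+:4][CH-:3][C:9](C(F)(F)F)=[CH2:2])c1>>COc1cccc([C:6]2=[N:4][CH:3]=[C:9](C(F)(F)F)[CH2:2]2)c1` along its path, and state where its transition state lies and how high its barrier is.

The left-hand structure is an open chain. C6 carries a phenyl ring with a methoxy group meta to it, and a triple bond joins C6 to N4, which bears a formal positive charge. N4 is bonded to C3, a carbon with one hydrogen and a formal negative charge. C3 is bonded to C9, which carries the trifluoromethyl group, and a double bond joins C9 to C2, a methylene end. The phenyl ring, the methoxy group and the trifluoromethyl group stand on the same atoms on both sides of the arrow.

As drawn, from left to right, this step is a 1,5-electrocyclisation of a C-vinyl nitrile ylide.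

The right-hand structure carries no formal charges and holds a five-membered ring with one nitrogen atom in it. C6-C2 forms, between the carbon that bears the phenyl ring and the methylene end. C9-C2 drops to a single bond, and C3-C9 rises to a double bond. C6-N4, drawn triple on the left, is drawn double on the right. C3 keeps its one hydrogen and C2 keeps its two, and no hydrogen moves from one atom to another.

For the energies that come next, unless something else is named, barriers are counted from the minimum at the reactant end of the path and given in electronic energy, in the gas phase, at B3LYP-D3(BJ)/def2-SVP. Bond orders are Wiberg bond orders in the IAO basis. Three things remain open: the place of the transition state on the path, its height, and the state of C6-C2 there. The atoms to watch are C6 and C2, the two ends of the open chain.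

In the calculation, at 3% of the stretch of the path in which the bonds change, the electronic energy at B3LYP-D3(BJ)/def2-SVP in the gas phase is 8.8 kcal/mol above the minimum at the reactant end of the path, with C6-C2 at 2.77 Å (bond order 0.15).

Where does the transition state lie? The transition state comes at 32% of the stretch of the path in which the bonds change.

How high does it stand? The calculation gives a barrier of 11.6 kcal/mol at B3LYP-D3(BJ)/def2-SVP in the gas phase, in electronic energy, above the minimum at the reactant end of the path. Beside it stands a barrier of 9.5 kcal/mol at ωB97M-V/def2-TZVP//B3LYP-D3(BJ)/def2-SVP in the gas phase, in electronic energy, above the minimum at the reactant end of the path.

How far has C6-C2 changed at that saddle point? At the transition state the forming bond stands at 25% of its change in bond order; under 40% counts as early and over 60% as late, so it is early; the per cent of the stretch measures something else, the place on the way. Along the path the bonds change in one stage.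

Where on the stretch does C6-C2 reach the midpoint of its change? C6-C2 is half changed at 50% of the stretch of the path in which the bonds change.

What has become of C6-C2 near the far side of the stretch? At 99% of the stretch of the path in which the bonds change, the electronic energy at B3LYP-D3(BJ)/def2-SVP in the gas phase is 27.5 kcal/mol below the minimum at the reactant end of the path, with C6-C2 at 1.65 Å (bond order 0.96).

The path goes on beyond the point at 99% of that stretch: the energy there is still 16.7 kcal/mol above the minimum at the product end of the path. Over the step as drawn, the calculation finds a reaction energy of -44.2 kcal/mol at B3LYP-D3(BJ)/def2-SVP in the gas phase, in electronic energy, between the minima at the two ends of the path. This step's reaction energy is better taken from ωB97M-V/def2-TZVP, which on the same geometries gives -52.2 kcal/mol.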